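`C1CC1[N+:9](=[CH2:2])[O-:3].CC[C:1](C)=[CH2:4]`

Ring to begin with. Five atoms make up the ring in which the bonds change: C2, N9 and O3 from one molecule, C1 and C4 from the other. The whole reaction as drawn: `C1CC1[N+:9](=[CH2:2])[O-:3].CC[C:1](C)=[CH2:4]>>CC[C@:1]1(C)[O:3][N:9](C2CC2)[CH2:2][CH2:4]1`. The step drawn here, read from left to right, is a 1,3-dipolar cycloaddition of a nitrone to an alkene.

Now the two molecules, one at a time. In `C1CC1[N+:9](=[CH2:2])[O-:3]`, C2 is a methylene carbon joined to N9 by a double bond. N9 carries the formal positive charge and also holds O3 and a cyclopropyl group. O3 carries the formal negative charge and has one bond, to N9. In `CC[C:1](C)=[CH2:4]`, C1 and C4 are joined by a double bond. C4 is the bare methylene end, and C1 carries a methyl and an ethyl group.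

Two bonds form: C2-C4 and O3-C1. Walk round the ring in `CC[C@:1]1(C)[O:3][N:9](C2CC2)[CH2:2][CH2:4]1`: O3 to N9, N9 to C2, C2 to C4, C4 to C1, C1 back to O3, all of them single bonds. C2-N9 drops to a single bond, and C4-C1 drops to a single bond. The cyclopropyl group stays on N9, outside the new ring, and the drawing has no formal charges left. C1 now has four different neighbours: O3, C4, the methyl group and the ethyl group. The transition state on this path is endo.

Conventions for everything below: the level is B3LYP-D3(BJ)/def2-SVP in the gas phase, the energies are given in electronic energy and a barrier is counted from the complex of the two partners, unless something else is named. Also for later: the charges are IAO charges and the bond orders are of Wiberg's kind, in the IAO basis.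

Take C2-C4 and O3-C1 along the path: once 2% of the stretch of the path in which the bonds change lies behind, the electronic energy at B3LYP-D3(BJ)/def2-SVP in the gas phase has come to 5.8 kcal/mol above the complex of the two partners; C2-C4 measures 2.80 Å (bond order 0.05), O3-C1 measures 2.60 Å (0.05).

Where does the transition state lie? The transition state lies at 47% of the stretch of the path in which the bonds change.

How high does the path go there? In the calculation the climb comes out as a 14.4 kcal/mol barrier above the complex of the two partners, in electronic energy at B3LYP-D3(BJ)/def2-SVP in the gas phase. Beside it the calculation has a 17.5 kcal/mol barrier above the complex of the two partners, in electronic energy at ωB97M-V/def2-TZVP//B3LYP-D3(BJ)/def2-SVP in the gas phase.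

How far have the two forming bonds come at the transition state? Early or late is judged here by the bond orders: on average the two forming bonds have come 36% of their way at the transition state (early under 40%, late over 60%), which makes it early; the place on the way, in per cent of the stretch, is a second measure. The path has a single stage.

Back to C2-C4 and O3-C1: once 97% of the stretch of the path in which the bonds change lies behind, the electronic energy at B3LYP-D3(BJ)/def2-SVP in the gas phase has come to 17.0 kcal/mol below the complex of the two partners; C2-C4 measures 1.58 Å (bond order 0.96), O3-C1 measures 1.63 Å (0.81).

The path goes on beyond the point at 97% of that stretch: the energy there is still 7.2 kcal/mol above the minimum at the product end of the path. The calculation gives a reaction energy that comes to -24.2 kcal/mol between the minima at the two ends of the path, in electronic energy at B3LYP-D3(BJ)/def2-SVP in the gas phase.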